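Which bonds have to be made and broken in `CO[C@@]1(C)C[C@@H:5]2[N:3]=[N:1][C@@:6]1(C)[N:9]=[N:7]2>>CO[C@@]1(C)C[CH:5]=[N:3][N:1]=[C:6]1C.[N:7]#[N:9]`, and how high is the barrier?

Two bonds have to break, C6-N9 and N7-C5, and what gets made is extra bonding between atoms that are already neighbours. The step drawn here, read from left to right, is a retro-Diels-Alder loss of dinitrogen from the bicyclic adduct of an azine and an alkene. The reactant is a bicycle with C5 and C6 as its bridgeheads, and three two-atom bridges run between them: the double-bonded pair N3 and N1, the double-bonded pair N7 and N9, and a methylene joined to a quaternary carbon. Any two of the bridges make a six-membered ring. C5 bears a hydrogen and is bonded to the methylene; C6 bears a methyl group and is bonded to the quaternary carbon, which carries a methoxy group and a methyl group. N7 and N9 leave as dinitrogen, and N9-N7 rises to a triple bond. A six-membered ring remains. In it, C5-N3 rises to a double bond, C6-N1 rises to a double bond, and N3-N1 drops to a single bond.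

On geometries from B3LYP-D3(BJ)/def2-SVP throughout: electronic energies in the gas phase, with barriers from the reactant at its lowest located minimum. 10.7 kcal/mol at M06-2X/def2-TZVP, 11.8 kcal/mol at ωB97M-V/def2-TZVP: this step's barrier moves by +1.1 kcal/mol between the two. That move has a median of +1.3 kcal/mol in its class (376 steps computed alike) and runs from +1.2 kcal/mol to +1.5 kcal/mol in eight of ten: this step lies under the lower end of that span. In eight of ten or more of these steps the class's median, added to the barrier at M06-2X/def2-TZVP, gave the barrier at ωB97M-V/def2-TZVP to within 0.2 kcal/mol: on a next step of the class computed alike allow for that much. With nothing added this step's barriers at M06-2X/def2-TZVP and at ωB97M-V/def2-TZVP lie 1.1 kcal/mol apart; the class's median added gives a sum of 12.0 kcal/mol, 0.2 kcal/mol away: within the allowance; that allowance is the span's longer side from the median: a step can lie beyond the end nearer the median and within the allowance. This step is one of the 376 steps counted.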